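The forecaster thought at once of the dimethylamino group on seeing `[CH2:2]=[O+:6][O-:9].CN(C)[CH:7]=[CH2:4]>>CN(C)[C@@H:7]1[CH2:2][O:6][O:9][CH2:4]1`: its nitrogen should push electrons into the double bond and make C4 the electron-rich end. As drawn, from left to right, this step is a 1,3-dipolar cycloaddition of a carbonyl oxide to an alkene. Partner A is `[CH2:2]=[O+:6][O-:9]`, which bears C2, O6 and O9, and partner B is `[CH2:4]=[CH:7]N(C)C`, which bears C4 and C7. Reading the drawing, C2-C7 and O9-C4 form in the same step, C2-O6 drops to a single bond and C7-C4 drops to a single bond. The product carries a five-membered ring with two neighbouring oxygens, and the dimethylamino group stays on that ring as a substituent.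

The forecaster mistook the end oxygen O9 for the electrophilic end, which in a carbonyl oxide is the carbon, and reasoned that O9 would reach for C4. It reasoned that C2 would be left to pair with C7 once C4 had given up electron density. From this supposed match one would expect O9-C4 to be short at the saddle point, while C2-C7 should still be long and weak. The forecaster argued that the nitrogen would keep helping C7 carry positive charge, and that this would delay closure of C2-C7 further. The forecaster judged the carbonyl oxide to be a highly reactive dipole, and it expected the electron-rich double bond to make the meeting easier still. It expected a very easy climb as a result. The forecaster reasoned that a strongly exothermic step would reach its transition state early on the path.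

The calculation locates a saddle point with a single imaginary frequency of 314i cm-1, and the path runs in one stage. C2-C7 makes up 53% of the stretching of the two forming bonds in the imaginary mode, and O9-C4 makes up 47% of the stretching of the two forming bonds in the imaginary mode. Take the carbon-carbon bond next. The optimised structure has C2-C7 at 2.35 Å at the transition state. The forecast of 2.65 Å for C2-C7 is 0.30 Å longer than the calculated value. The finished ring has C2-C7 at 1.56 Å at the product end of the path. Now the carbon-oxygen bond, the other new one. The same structure shows O9-C4 at 2.25 Å at the transition state. The forecast of 2.02 Å for O9-C4 is 0.23 Å shorter than the calculated value. The ring itself has O9-C4 at 1.42 Å at the product end of the path.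

How far has the bonding itself come? Here by bond order is meant the Wiberg bond order in the IAO basis, by charge the IAO charge, at B3LYP-D3(BJ)/def2-SVP. The new bonds show C2-C7 with a bond order of 0.28 at the transition state and O9-C4 with a bond order of 0.27. The old bonds show C2-O6 with a bond order of 1.34 and C7-C4 with a bond order of 1.53. Set against each other, at the transition state, C2-C7 and O9-C4 are about equally far along. Along the path C2-C7 and O9-C4 change together. The two forming bonds have made 27% of their change in bond order on average at the transition state. The blind forecast that the transition state would be early holds: the saddle point is early.

Turning to energies, barriers are counted from the separated molecules; unless something else is named they are given in electronic energy, in the gas phase, at ωB97M-V/def2-TZVP//B3LYP-D3(BJ)/def2-SVP. Getting the partners into place has a price: the electronic distortion energy of partner B at B3LYP-D3(BJ)/def2-SVP in the gas phase, 3.7 kcal/mol, is smaller than that of partner A, 7.2 kcal/mol. Against that price stands an electronic interaction energy of -11.9 kcal/mol between the two distorted partners at the transition state at B3LYP-D3(BJ)/def2-SVP in the gas phase. The calculation gives the whole step as a -63.7 kcal/mol reaction energy in electronic energy between the separate, relaxed molecules of the two sides at ωB97M-V/def2-TZVP//B3LYP-D3(BJ)/def2-SVP in the gas phase. The final number is the height of the climb, a 3.6 kcal/mol barrier in electronic energy above the separated molecules at ωB97M-V/def2-TZVP//B3LYP-D3(BJ)/def2-SVP in the gas phase. The blind forecast of 2.5 kcal/mol for the barrier in electronic energy above the separated molecules at ωB97M-V/def2-TZVP//B3LYP-D3(BJ)/def2-SVP in the gas phase lies 1.1 kcal/mol under the calculated value and counts as a hit.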